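`O[CH:7]=[O:1].N/[CH:6]=[CH:4]\O`

C6-C7 forms and C4-O1 forms, while C4-C6 drops to a single bond and C7-O1 drops to a single bond: that is the work to be done in `O[CH:7]=[O:1].N/[CH:6]=[CH:4]\O>>N[CH:6]1[C@H:7](O)[O:1][C@H:4]1O`. A carbon-carbon bond forms, a carbon-oxygen bond forms, a carbon-carbon double bond becomes a single bond and a carbon-oxygen double bond becomes a single bond: this pattern the step shares with the other members of its class, steps that start from two molecules, all from a public data set, all recomputed alike. Membership goes by the changing bonds and by which of them share an atom, not by what else the molecules bear; the largest member has 10 non-hydrogen atoms. What are the two molecules? One is formic acid, in which C7 bears a hydrogen and a hydroxyl group and is doubly bonded to O1. The other is a two-carbon alkene: C6 bears an amino group and a hydrogen, C4 bears a hydroxyl group and a hydrogen, and the amino and hydroxyl groups are drawn on the same side of the C4-C6 double bond. Which atom joins which? The carbonyl carbon C7 joins C6, the carbon with the amino group, and the carbonyl oxygen O1 joins C4, the carbon with the hydroxyl group. What is new in the product? It is an oxetane, a ring of four atoms as drawn. C7 and C4 now each bear a hydroxyl group and a hydrogen inside that ring and are drawn as stereocentres, with O1 as the ring oxygen between them, and C6 bears the amino group.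
On geometries from B3LYP-D3(BJ)/def2-SVP throughout: electronic energies in the gas phase, with barriers from the separated molecules. This step's barrier reads 50.9 kcal/mol at B3LYP-D3(BJ)/def2-SVP and 51.2 kcal/mol at ωB97M-V/def2-TZVP, a move by +0.3 kcal/mol. Over 193 steps of the class, computed alike, that change has a median of +1.0 kcal/mol; its middle eight tenths run from -0.5 kcal/mol to +3.1 kcal/mol: this step lies inside that span. Here the allowance outweighs the class's median move, +1.0 kcal/mol; take the barrier at B3LYP-D3(BJ)/def2-SVP of a next step computed alike and add the median of its class; the barrier at ωB97M-V/def2-TZVP should lie within 2.1 kcal/mol of that: the sum lay that near in eight of ten or more of the steps counted. This step's own barriers, 50.9 kcal/mol at B3LYP-D3(BJ)/def2-SVP and 51.2 kcal/mol at ωB97M-V/def2-TZVP, differ by 0.3 kcal/mol; with the median added the sum reads 51.9 kcal/mol and misses by 0.7 kcal/mol: within the allowance; on this step the median added makes the miss larger, not smaller. This step is itself among the 193 steps counted.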